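A: Take `O=C(C(F)(F)F)[c:2]1[cH:6][cH:12][cH:5][c:7]([O:1][CH2:8][CH:3]=[CH2:10])[cH:13]1>>O=C(C(F)(F)F)[C:2]1=[CH:13][C:7](=[O:1])[C@@H:5]([CH2:10][CH:3]=[CH2:8])[CH:12]=[CH:6]1`. The ether oxygen O1 joins ring carbon C7 to the allyl chain C8, C3, C10. C5 is the ring neighbour of C7 and bears a hydrogen, and the trifluoroacetyl group stands on C2, para to C5.

B: Which bonds must change?

A: C5-C10 forms and O1-C8 breaks. C7-O1 rises to a double bond, C8-C3 gains double-bond character, and C3-C10 drops to a single bond. At the saddle point the six atoms O1, C8, C3, C10, C5 and C7 form a ring, in a chair.

A: The step drawn here, read from left to right, is a Claisen-type [3,3]-sigmatropic rearrangement of an allyl vinyl or allyl aryl ether, sulfide or amine.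

B: What would one expect from the structures alone?

A: The forecaster reasoned that giving up the aromatic ring should carry a large cost. It expected the trifluoroacetyl group on C2 to make C5 a poorer nucleophile, and that should raise the barrier. It expected conjugation of the trifluoroacetyl carbonyl to give back some stabilization in the product. The forecaster thought the loss of the ring should outweigh the favourable bond exchange, so the product should lie above the ether.

B: How high is the climb?

A: One convention comes first: unless something else is named, barriers are counted from the reactant at its lowest located minimum and given in electronic energy, in the gas phase, at ωB97M-V/def2-TZVP//B3LYP-D3(BJ)/def2-SVP. The calculation gives a barrier that comes to 41.3 kcal/mol in electronic energy above the reactant at its lowest located minimum at ωB97M-V/def2-TZVP//B3LYP-D3(BJ)/def2-SVP in the gas phase. The blind forecast of 34.0 kcal/mol for the barrier in electronic energy above the reactant at its lowest located minimum at ωB97M-V/def2-TZVP//B3LYP-D3(BJ)/def2-SVP in the gas phase came out 7.3 kcal/mol too low.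

B: Now the other kinds of energy, beginning with vibrations.

A: Zero-point energy brings a barrier that comes to 39.8 kcal/mol in electronic energy with zero-point energy above the reactant at its lowest located minimum at ωB97M-V/def2-TZVP//B3LYP-D3(BJ)/def2-SVP in the gas phase.

B: And enthalpy?

A: The enthalpy of activation is the enthalpy difference between saddle point and reactant, with zero-point and thermal energy included along with the pressure-volume term. For this step we have a barrier that comes to 39.4 kcal/mol in enthalpy above the reactant at its lowest located minimum at ωB97M-V/def2-TZVP//B3LYP-D3(BJ)/def2-SVP in the gas phase.

B: Free energy?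

A: The harmonic treatment yields a barrier that comes to 40.8 kcal/mol in free energy (harmonic, 1 M) above the reactant at its lowest located minimum at ωB97M-V/def2-TZVP//B3LYP-D3(BJ)/def2-SVP in the gas phase. Treating the low modes separately yields a barrier that comes to 40.4 kcal/mol in free energy (low modes after Grimme, 1 M) above the reactant at its lowest located minimum at ωB97M-V/def2-TZVP//B3LYP-D3(BJ)/def2-SVP in the gas phase.

B: What do other levels make of the same geometries?

A: One set of structures, the saddle point and the minima on both sides as optimised at B3LYP-D3(BJ)/def2-SVP, gives a barrier in electronic energy above the reactant at its lowest located minimum in the gas phase of 35.8 kcal/mol at B3LYP-D3(BJ)/def2-SVP, 34.1 kcal/mol at B3LYP-D3(BJ)/6-31G(d), 43.3 kcal/mol at ωB97X-D/def2-SVP, 41.4 kcal/mol at ωB97X-D/def2-TZVP and 41.3 kcal/mol at ωB97M-V/def2-TZVP.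

B: And continuum solvent?

A: For one model, the barrier, counted from the reactant at its lowest located minimum, falls by 1.1 kcal/mol on the way from the gas phase into a conductor-like polarizable continuum model of toluene, at B3LYP-D3(BJ)/def2-SVP, in electronic energy. For another, the barrier, counted from the reactant at its lowest located minimum, falls by 2.2 kcal/mol on the way from the gas phase into a conductor-like polarizable continuum model of acetonitrile, at B3LYP-D3(BJ)/def2-SVP, in electronic energy.

B: Where does the step lead?

A: The path has a 14.0 kcal/mol reaction energy in electronic energy between the minima at the two ends of the path at ωB97M-V/def2-TZVP//B3LYP-D3(BJ)/def2-SVP in the gas phase. The blind forecast of 7.0 kcal/mol for the reaction energy in electronic energy between the reactant and the product, each at its lowest located minimum at ωB97M-V/def2-TZVP//B3LYP-D3(BJ)/def2-SVP in the gas phase came out 5.3 kcal/mol too low.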